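`C/[CH:1]=[N:7]\[CH:5]=[C:4](/C)C(N)N`

C4-N7 and C4-C5: which has to be made, and which has to give up its double bond, in `C/[CH:1]=[N:7]\[CH:5]=[C:4](/C)C(N)N>>C/[CH:1]=[N+:7]1\[CH-:5][C@:4]1(C)C(N)N`? A class here gathers steps in which the same bonds change; in this step a carbon-nitrogen bond forms and a carbon-carbon double bond becomes a single bond; its fellow members are steps that start from one molecule, from a public data set, recomputed here. For the class it counts which bonds change and which of them share an atom, nothing else in the molecule; no member has more than 10 non-hydrogen atoms.

What is the starting molecule? It is an open chain with no formal charge and no ring. Its two double bonds are C1-N7 and C4-C5, and a single bond between N7 and C5 links them.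

What sits at the atoms of these bonds? C1 carries a methyl group and one hydrogen. N7 carries no hydrogen and has C1 and C5 as its only neighbours. C5 carries one hydrogen. C4 carries a methyl group and a carbon that bears two amino groups and one hydrogen.

Which bonds change in the step? C4-N7 forms, joining two atoms that C5 already links through the chain. In the same step, C4-C5 drops to a single bond. No bond breaks as drawn.

What is new in the product? It holds a three-membered ring of N7, C5 and C4. N7 now has three neighbours, C1, C5 and C4, and bears a formal positive charge. C5 bears a formal negative charge beside its one hydrogen. C4 is now a stereocentre with four different neighbours: its methyl group, the carbon with the two amino groups, N7 and C5.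

The two barriers are taken from the minimum at the reactant end of the path; one level serves throughout, B3LYP-D3(BJ)/def2-SVP, for geometries and harmonic frequencies too; free energies are for an ideal gas at 1 atm, 298.15 K; in this class one molecule passes through the saddle point. To reach a free energy of activation the electronic barrier is corrected for zero-point energy, for thermal enthalpy and, through minus the temperature times its change, for entropy. This step has an electronic barrier of 62.8 kcal/mol; in free energy it stands at 62.3 kcal/mol: a correction of -0.5 kcal/mol. 77 steps counted for the class: a median correction of -1.3 kcal/mol, four in five between -2.6 kcal/mol and 0.0 kcal/mol; this step's correction lies inside that range. Taking 1.3 kcal/mol off the electronic barrier of each of these steps gave the one in free energy to within 1.3 kcal/mol in at least four cases in five: the margin to keep. Here: 61.5 kcal/mol with the median correction, 62.3 kcal/mol by the calculation: 0.8 kcal/mol apart, inside the margin.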